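`C[N+:4](=[CH2:2])[N-:3]C(=O)c1ccccc1.C[C:9]#[CH:7]>>C[N:4]1[CH2:2][CH:7]=[C:9](C)[N:3]1C(=O)c1ccccc1`

`C[N+:4](=[CH2:2])[N-:3]C(=O)c1ccccc1.CS[C:9]#[CH:7]>>CS[C:9]1=[CH:7][CH2:2][N:4](C)[N:3]1C(=O)c1ccccc1`

Each of the two reactions drawn here, read from left to right, is a 1,3-dipolar cycloaddition of an azomethine imine to an alkyne.

The methyl member and the methylthio member share one partner, the azomethine imine, and the same bond changes. In this molecule the methylene carbon C2 is double-bonded to N4, which bears a methyl group and a formal positive charge. N4 is bonded in turn to N3, which bears a formal negative charge and a benzoyl group. The other partner is a terminal alkyne, whose triple bond joins C7, the carbon that keeps its hydrogen, to C9. Two bonds form: C2-C7 joins the methylene carbon to the alkyne terminus, and N3-C9 joins the benzoyl-bearing nitrogen to the inner alkyne carbon. No bond breaks as drawn: C2-N4 drops to a single bond, and C7-C9 passes from a triple to a double bond. One group differs between the two reactions. In the methyl member, C9 carries a methyl group, and the alkyne is propyne; in the methylthio member, C9 carries a methylthio group, attached through sulfur. Either group sits directly on a reacting atom, C9, which gains a bond to N3. Each product is a five-membered ring of three carbons and two adjacent nitrogens, with one carbon-carbon double bond. The benzoyl group remains on N3, the methyl group on N4, and the varied group on C9, a ring carbon of that double bond.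

A barrier means, for both members, the height above the separated molecules; no structure is optimised anew for either level: the geometries are those of B3LYP-D3(BJ)/def2-SVP; two barriers that lie 1.0 kcal/mol or less apart count as too close to call; the kind of energy and the medium stay the same throughout: electronic energy, in the gas phase.

The methyl member's barrier stands at 8.3 kcal/mol and the methylthio member's at 3.6 kcal/mol at B3LYP-D3(BJ)/def2-SVP; the methylthio member's is the lower by 4.7 kcal/mol.

At B3LYP-D3(BJ)/def2-TZVP one finds a barrier of 11.4 kcal/mol for the methyl member and of 6.4 kcal/mol for the methylthio member; the methylthio member's is the lower by 5.0 kcal/mol.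

Set against B3LYP-D3(BJ)/def2-SVP, B3LYP-D3(BJ)/def2-TZVP moves the methyl member's barrier by +3.1 kcal/mol and the methylthio member's by +2.8 kcal/mol; the gap between the two, counted as the methylthio member's barrier less the methyl member's, changes from -4.7 kcal/mol to -5.0 kcal/mol, by 0.3 kcal/mol.

Across 150 counted pairs of 171 reactions in this class, a single barrier moves by a median of 4.1 kcal/mol, the gap of a pair by a median of 0.2 kcal/mol, signs left aside; eight of ten gaps stay within 0.7 kcal/mol; where the gap is called at B3LYP-D3(BJ)/def2-SVP, in 104 pairs, the order holds at B3LYP-D3(BJ)/def2-TZVP in 94, turns in 1 and is too close to call in 9; the class's count takes in this pair too.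

As for a further pair of this class, take the gap at B3LYP-D3(BJ)/def2-SVP as the estimate of the gap at B3LYP-D3(BJ)/def2-TZVP, usually to within 0.7 kcal/mol; a single barrier is another matter: its median move, 4.1 kcal/mol, is at least twice the gap's, 0.2 kcal/mol; how true either level is lies outside these numbers.

Here the gap moves by 0.3 kcal/mol, which is within the allowance of 0.7 kcal/mol; and the order stands: the lower barrier is the methylthio member's at B3LYP-D3(BJ)/def2-SVP and at B3LYP-D3(BJ)/def2-TZVP.

How often such an estimate holds was counted on some computed cases of the class; for further cases it may hold less often.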